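`O=c1o[cH:2][cH:1][cH:4][cH:5]1.[CH:7]#[CH:3]>>O=C1O[C@H:2]2[CH:1]=[CH:4][C@@H:5]1[CH:7]=[CH:3]2`

`O=c1o[cH:2][cH:1][cH:4][cH:5]1.C1CC1[C:3]#[CH:7]>>O=C1O[C@@H:2]2[CH:1]=[CH:4][C@H:5]1[CH:7]=[C:3]2C1CC1`

The two reactions shown share their class: either one, taken from left to right as drawn, is a Diels-Alder reaction of a 2-pyrone with an alkyne.

Same in both: the left-hand side holds the pyrone, a six-membered ring made of the ring oxygen, the carbonyl carbon, C5, C4, C1 and C2, and beside it an alkyne, with C7 triply bonded to C3. The right-hand side holds a single bicyclic molecule. C2 and C5 are its bridgeheads, joined by three two-atom bridges: C1 and C4, C3 and C7, and the ring oxygen with the carbonyl carbon.

Two bonds are new on the right: C5-C7 and C2-C3. No pair of bonded atoms comes apart; the other changes are changes of order. C1-C2 drops to a single bond, C5-C4 drops to a single bond, C4-C1 rises to a double bond, and C7-C3 goes from triple to double.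

The one changed group is on C3: a hydrogen in the hydrogen member, a cyclopropyl group in the cyclopropyl member, attached through one of its ring carbons. On the left-hand side it sits directly on the alkyne carbon C3, an atom whose bonds change, next to C7. On the right-hand side it is still on C3, now a bridge carbon bonded to the bridgehead C2 and doubly bonded to C7.

One definition serves both members: right-hand side less left-hand side, taken between the separate, relaxed molecules of the two sides; structures are not part of the comparison: reactants and products are the gas-phase ones in both media; what is compared throughout is the electronic reaction energy at B3LYP-D3(BJ)/def2-SVP; which member has the lower, that is the more negative, reaction energy is said only for differences above 1.0 kcal/mol.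

The hydrogen member's reaction energy in the gas phase amounts to -37.4 kcal/mol, the cyclopropyl member's to -36.0 kcal/mol; the hydrogen member's reaction energy is the lower of the two, by 1.4 kcal/mol.

In a conductor-like polarizable continuum model of acetonitrile the reaction energy of the hydrogen member is -35.1 kcal/mol and that of the cyclopropyl member -33.9 kcal/mol; the two differ by 1.2 kcal/mol, with the hydrogen member the lower.

The difference, the cyclopropyl member's reaction energy less the hydrogen member's, is what a formal exchange would cost or give: the cyclopropyl member's reaction forwards together with the hydrogen member's backwards.

From the gas phase to the conductor-like model of acetonitrile, +2.3 kcal/mol is the shift of the hydrogen member's reaction energy and +2.1 kcal/mol that of the cyclopropyl member's; the difference reads +1.4 kcal/mol in the gas phase and +1.2 kcal/mol in the conductor-like model of acetonitrile and so changes by 0.2 kcal/mol.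

The count for this class covers 533 pairs built from 315 reactions: by size, reaction energies shift by 2.0 kcal/mol in the median and differences change by 0.5 kcal/mol; eight in ten differences change by no more than 0.9 kcal/mol; a lower member can be named in the gas phase in 414 pairs: in the conductor-like model of acetonitrile the same member is lower in 383, the other in none, and the call is too close in 31; this pair is part of that count.

If the pair is a new one of this class, take the difference as it stands in the gas phase and use that value in the conductor-like model of acetonitrile: eight pairs out of ten stay within 0.9 kcal/mol; the ranking is kept in 383 of 414 ranked pairs; one reaction energy alone shifts by 2.0 kcal/mol in the median, at least double the 0.5 kcal/mol of a difference; agreement between the two settings is counted; the accuracy of the continuum model is a separate matter.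

This pair's own difference changes by 0.2 kcal/mol between the two settings, within the rule's 0.9 kcal/mol; in the gas phase as in the conductor-like model of acetonitrile, the lower reaction energy belongs to the hydrogen member.

How often such an estimate holds was counted on some computed cases of the class; for further cases it may hold less often.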